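Problem. Consider the rearrangement `[H]/N=[C:7](/[C:2](N)=[CH:8]\C)[N:6](C)C>>C[CH:8]([C:2](N)=[C:7]=N)[N:6](C)C`, in which one molecule gives one molecule. How high is the barrier, and where between reactant and product does the transition state stand? On the convention of the answer: energies are given in electronic energy at B3LYP-D3/TZVP in the gas phase, unless something else is named, and a barrier is counted from the reactant as the data set optimised it on its own. The energies are the RGD1 data set's own, at B3LYP-D3/TZVP; the set assigned the saddle point to this reaction with a trained classifier and reports no path followed from it at a DFT level; bond orders and charges are ours, at B3LYP-D3(BJ)/def2-SVP on the data set's geometries.

Solution. What has to be known before anything else is which bonds differ between the two drawn structures. In the reactant, the dimethylamino nitrogen N6 sits on C7, the imine carbon; C7 is joined to C2 by a single bond, and C2 carries an amino group and a double bond to C8. In the product, N6 sits on C8. So N6-C8 forms and N6-C7 breaks. C2-C8 drops to a single bond, and C7-C2 rises to a double bond. The atoms N6, C7, C2 and C8 then make up a ring of four atoms at the saddle point.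

What does that ring look like in distances? The calculation gives N6-C8 at 1.90 Å and N6-C7 at 1.53 Å at the transition state.

Distances alone do not say how much bonding is there. A measure is needed, and its meaning must be fixed: the charges are IAO charges and the bond orders are of Wiberg's kind, in the IAO basis, at B3LYP-D3(BJ)/def2-SVP on the data set's geometries. By that measure the calculation gives a bond order of 0.54 for N6-C8 at the transition state and a bond order of 0.85 for N6-C7. What of the carbon skeleton? There the calculation gives a bond order of 1.19 for C2-C8 and a bond order of 1.31 for C7-C2.

How far has each of the two nitrogen bonds come, as a share of its own change? On that question, N6-C8 stands at 55% of its change in bond order, and N6-C7 stands at 26% of its change in bond order. Which of the two stands further? By the calculation, at the transition state, N6-C8 is further along than N6-C7. How evenly do the bonds change? The calculation gives a synchronicity of 0.64 at the transition state.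

Where, then, does the saddle point stand between the two sides? By the calculation, on average the two forming and breaking bonds stand at 40% of their change in bond order at the transition state, and this is a central transition state.

Now the energies. What separates the two sides? The calculation gives a reaction energy of 24.9 kcal/mol in electronic energy at B3LYP-D3/TZVP in the gas phase (between the molecules of the two sides, each as the data set optimised it on its own). How high is the climb in the direction asked for? It comes out as a 63.2 kcal/mol barrier in electronic energy at B3LYP-D3/TZVP in the gas phase (above the reactant as the data set optimised it on its own). And the way back? For that the calculation gives a 38.3 kcal/mol reverse barrier in electronic energy at B3LYP-D3/TZVP in the gas phase (above the product as the data set optimised it on its own).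

Answer: a barrier of 63.2 kcal/mol in electronic energy at B3LYP-D3/TZVP in the gas phase (above the reactant as the data set optimised it on its own); a central transition state.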